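`C[N-:9][N+:6]#[C:5]C(F)(F)F.C1CC1[C:8]#[CH:1]`

Two bonds have to be made here, C5-C1 and N9-C8, and no bond has to break outright. C5-N6 and C1-C8 are drawn as triple bonds in the reactants and stand as ring bonds in the product, while N6 and N9 stay bonded to each other throughout.

The three-atom partner is `C[N-:9][N+:6]#[C:5]C(F)(F)F`. Its chain runs from N9, which carries a methyl group and the formal negative charge, through N6, which carries the formal positive charge, to C5, which carries the trifluoromethyl group. The two-atom partner is `C1CC1[C:8]#[CH:1]`. Its triple bond joins C1, the end with the hydrogen, to C8, the end with the cyclopropyl ring.

Which end of the triple bond meets which end of the chain? The reaction as drawn settles that: C5 is joined to C1 and N9 to C8, so a ring of five atoms closes, with N9, N6, C5, C1 and C8 in that order. The product is `C[n:9]1[n:6][c:5](C(F)(F)F)[cH:1][c:8]1C1CC1`. The methyl group on N9 and the cyclopropyl ring on C8 now stand on neighbouring ring atoms, the trifluoromethyl group stays on C5, and C1 keeps its hydrogen between C5 and C8. Neither formal charge is left in the drawing.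

What the drawing leaves open is the path between these structures. The things to follow along it are the two gaps that the new bonds have to span, each by its length and its bond order. Bond orders are Wiberg bond orders in the IAO basis and charges are IAO charges. Energies are given in electronic energy at B3LYP-D3(BJ)/def2-SVP in the gas phase, unless something else is named, and a barrier is counted from the complex of the two partners.

Where on the path does the transition state lie? The transition state lies at 17% of the stretch of the path in which the bonds change. The two gaps are the place to look at that spot. 17% into the stretch of the path in which the bonds change, the electronic energy at B3LYP-D3(BJ)/def2-SVP in the gas phase stands at 11.2 kcal/mol above the complex of the two partners; C5-C1 is 2.28 Å long (bond order 0.23), N9-C8 is 2.60 Å long (0.13). Judged by how far the bond changes have come, the transition state is early.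

How high is the climb to that transition state? The calculation comes to a barrier of 11.2 kcal/mol in electronic energy above the complex of the two partners at B3LYP-D3(BJ)/def2-SVP in the gas phase. Beside it stands a barrier of 12.8 kcal/mol in electronic energy above the complex of the two partners at ωB97M-V/def2-TZVP//B3LYP-D3(BJ)/def2-SVP in the gas phase.

What do the same two gaps look like on the far side of the transition state, with the ring of the product ahead? 48% into the stretch of the path in which the bonds change, the electronic energy at B3LYP-D3(BJ)/def2-SVP in the gas phase stands at 9.6 kcal/mol below the complex of the two partners; C5-C1 is 1.74 Å long (bond order 0.84), N9-C8 is 2.30 Å long (0.48).

How many stages does the whole change take? Along the path the bonds change in one stage.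

That leaves the last question, on the two new bonds inside that change. Do they move together, or does one go ahead of the other? Along the path C5-C1 changes before N9-C8. Each bond has its own mark on the path: C5-C1 reaches half of its change at 40% of the stretch of the path in which the bonds change, and N9-C8 reaches half of its change at 60% of that stretch.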